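What barrier does the step `C/C=[C:8](C)\[N:9]=[C:3](\C)[NH:6]O>>C[C:3]#[N:9].C/C=[C:8](/C)[NH:6]O` have in two kinds of calculation on one set of geometries, where does it stand among the steps of its class, and what does that say for a next step of the class? The steps classed with this one are steps that start from one molecule, taken from a public data set and computed anew; they share one pattern of bonds with it: a carbon-nitrogen bond forms, two carbon-nitrogen bonds break and a carbon-nitrogen double bond becomes a triple bond. For the class it counts which bonds change and which of them share an atom, nothing else in the molecule; no member has more than 9 non-hydrogen atoms. In the reactant, C3 bears a methyl group and is joined to N6 by a single bond and to N9 by a double bond. N6 bears one hydrogen and a hydroxyl group. N9 carries no hydrogen and links C3 to C8. C8 bears a methyl group and is an alkene carbon, double-bonded to a carbon that carries a methyl group and one hydrogen. The bonds C8-N9 and N6-C3 break, N6-C8 forms, and C3-N9 rises to a triple bond. At the saddle point the reacting atoms N6, C3, N9 and C8 form a ring of four atoms. One molecule gives two: acetonitrile, `C[C:3]#[N:9]`, in which C3 bears the methyl group and N9 is a terminal nitrogen, and `C/C=[C:8](/C)[NH:6]O`, in which C8 now bears N6 with its hydrogen and hydroxyl group. Gas phase, electronic energies, barriers from the minimum at the reactant end of the path; the geometries come from B3LYP-D3(BJ)/def2-SVP. At B3LYP/def2-SVP this step's barrier is 81.4 kcal/mol, at B3LYP-D3(BJ)/def2-SVP 80.3 kcal/mol: a move by -1.1 kcal/mol. Eight of ten of the 36 steps of its class computed alike show a move between -1.7 kcal/mol and -0.1 kcal/mol, with a median of -0.8 kcal/mol: this step lies inside that span. The class moves by -0.8 kcal/mol in the median, by less than its allowance; on a single step the median may help or not; the barrier at B3LYP-D3(BJ)/def2-SVP of a next step computed alike is estimated by its barrier at B3LYP/def2-SVP with the class's median added, give or take 0.9 kcal/mol: it held in eight of ten or more of these steps. Taken as it is, this step's barrier at B3LYP/def2-SVP misses the one at B3LYP-D3(BJ)/def2-SVP by 1.1 kcal/mol; with the median added it reads 80.6 kcal/mol and misses by 0.3 kcal/mol: within the allowance. This step is one of the 36 steps counted.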